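What the forecaster had in hand for this case was limited to the structures of the two molecules, the bonds that change, the level of theory, the medium and the question put to it. No number of the calculation was among them.

The reaction as drawn is `CC(=O)[CH:1]=[N+:6]=[N-:2].c1cncc(C[C:4]#[CH:5])c1>>CC(=O)[C@@H:1]1[N:6]=[N:2][CH:5]=[C:4]1Cc1cccnc1`. As drawn, from left to right, this step is a 1,3-dipolar cycloaddition of a diazo compound to an alkyne. Partner A is `CC(=O)[CH:1]=[N+:6]=[N-:2]`, which bears C1, N2 and N6, and partner B is `[CH:5]#[C:4]Cc1cccnc1`, which bears C4 and C5. Read from the drawing, C1 carries the acetyl group and is joined to N6, and N6 is joined to the terminal nitrogen N2. C4 carries the methylene group that links the alkyne to the pyridine ring, and C5 is the terminal alkyne carbon with its hydrogen. C1-C4 and N2-C5 form, so a ring of five atoms closes, made up of C1, N6, N2, C5 and C4. C1-N6 drops to a single bond, and the triple bond between C4 and C5 is a double bond in the product.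

From these structures the forecaster reasoned toward a barrier, two lengths and a position for the transition state. It reasoned that the acetyl group on C1 should pull electron density out of the dipole and lower its frontier orbitals. The forecaster judged the alkyne essentially unactivated, with only a methylene group bearing a pyridine ring on it. An electron-poor dipole and a neutral alkyne should make a poorly matched pair, and the loss of linearity at the alkyne should add to the cost. The forecaster concluded with one definite enthalpy of activation above the complex. For the geometry the forecaster reasoned that C1-C4 should be more advanced than N2-C5. It argued that carbon-carbon bonding between the lobes with the largest coefficients should lead the reorganization, and that the nitrogen end should lag. The forecaster expected one length for each bond on that footing, with C1-C4 the shorter. The forecaster concluded that a strongly exothermic ring closure and a barrier of that size should put the transition state midway between reactants and product, which it called central.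

The calculation takes up these questions in turn. Among the frontier orbitals, the gap from the HOMO of partner A to the LUMO of partner B at B3LYP-D3(BJ)/def2-SVP, 5.9 eV, is larger than the gap from the HOMO of partner B to the LUMO of partner A at B3LYP-D3(BJ)/def2-SVP, 4.8 eV. Here the level is ωB97X-D/def2-TZVP//B3LYP-D3(BJ)/def2-SVP in the gas phase, energies are told in enthalpy and a barrier is measured from the complex of the two partners, save where something else is named. Reaching the saddle point deforms each partner at a cost: the electronic distortion energy of partner A at B3LYP-D3(BJ)/def2-SVP in the gas phase, 22.0 kcal/mol, is larger than that of partner B, 11.2 kcal/mol. Working against that cost is an electronic interaction energy of -21.7 kcal/mol between the two distorted partners at the transition state at B3LYP-D3(BJ)/def2-SVP in the gas phase. The 22.0 kcal/mol of electronic energy to distort partner A, the 11.2 kcal/mol of electronic energy to distort partner B and the electronic interaction energy of -21.7 kcal/mol between them add up to the barrier of 11.5 kcal/mol in electronic energy above the separated molecules at B3LYP-D3(BJ)/def2-SVP in the gas phase. The computed step then has a 25.9 kcal/mol barrier in enthalpy above the complex of the two partners at ωB97X-D/def2-TZVP//B3LYP-D3(BJ)/def2-SVP in the gas phase. The blind forecast of 24.0 kcal/mol for the barrier in enthalpy above the complex of the two partners at ωB97X-D/def2-TZVP//B3LYP-D3(BJ)/def2-SVP in the gas phase came out 1.9 kcal/mol too low, which counts as a hit. Across the whole step the calculation places a reaction energy of -40.2 kcal/mol in enthalpy between the minima at the two ends of the path at ωB97X-D/def2-TZVP//B3LYP-D3(BJ)/def2-SVP in the gas phase.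

The geometry comes next. In the transition state the acetyl carbonyl group is s-trans to the C1-N6 double bond, and the reacting atoms make a ring of five atoms. At the carbon end of the dipole, the optimised structure has C1-C4 measuring 2.27 Å at the transition state. The forecast of 2.25 Å for C1-C4 came out 0.02 Å too short, which counts as a hit. The path closes with C1-C4 measuring 1.50 Å at the product end of the path. At the nitrogen end, the saddle point has N2-C5 measuring 2.19 Å at the transition state. The forecast of 2.45 Å for N2-C5 came out 0.26 Å too long. The forecast that C1-C4 would be shorter than N2-C5 at the transition state does not hold. The path closes here with N2-C5 measuring 1.42 Å at the product end of the path.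

Lengths alone leave open how far the electrons have moved, and for that the bond orders serve. By bond order is meant the Wiberg bond order in the IAO basis, by charge the IAO charge, at B3LYP-D3(BJ)/def2-SVP. The bond order of C1-C4 at the transition state, 0.29, and that of N2-C5, 0.32, are about the same. Within the diazo unit the transition state has a bond order of 1.25 for C1-N6 at the transition state and a bond order of 2.28 for N6-N2, and the alkyne unit has a bond order of 2.51 for C4-C5. On average the two forming bonds stand at 29% of their change in bond order. At the transition state, C1-C4 and N2-C5 are about equally far along. The blind forecast that the transition state would be central does not hold: the transition state is early.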